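The forecaster had the two drawn structures, the list of bonds that change, and the note that the six reacting carbons meet in a chair. It had no energy, no distance and no optimised geometry to lean on. The starting diene is `C/[CH:1]=[CH:2]/[CH2:7][CH2:3]/[CH:8]=[CH:6]/C1CC1` and the product is `C[C@H:1]([CH:2]=[CH2:7])[C@H:6](C1CC1)[CH:8]=[CH2:3]`. Anyone can read the bookkeeping off those drawings. The central single bond C7-C3 breaks. The two outer alkene carbons join, and C1-C6 forms. C1 carries the methyl group and C6 carries the cyclopropyl group, whereas C7 and C3 are plain methylene carbons. In the product both alkenes are terminal vinyl groups, and C1 and C6 have become stereocentres.

From this the forecaster reasoned toward the geometry. It thought that the methyl and cyclopropyl groups could steady some radical character on the two termini. The forecaster concluded that the forming bond should therefore be stretched at the transition state. The breaking bond between the unsubstituted carbons was expected to part in the ordinary manner and to be the shorter of the two distances.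

For the barrier the forecaster argued from two opposing effects. It reasoned that trading two internal alkenes for two terminal ones should cost energy, and that this cost should push the barrier above that of a bare diene. The forecaster thought that the substituents on the termini would take a little of that back.

On the place of the transition state along the way, the forecaster judged that the energy cost alone would argue for a late one. It reasoned that a forming bond still distant from its final length and a breaking bond only partly stretched should put the transition state about midway, so it expected a central one.

Now to the optimised saddle point, which has a single imaginary frequency of 493i cm-1, and the path has a single stage. The new bond comes out as C1-C6 at 2.14 Å at the transition state, on its way to C1-C6 at 1.55 Å at the product end of the path. The blind forecast of 2.15 Å for C1-C6 at the transition state is 0.01 Å longer than the calculated value and counts as a hit. The old bond starts as C7-C3 at 1.55 Å at the reactant end of the path, and the saddle point has C7-C3 at 2.17 Å at the transition state. On that second distance, the forecast of 2.00 Å for C7-C3 is 0.17 Å shorter than the calculated value.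

Distances are one way of asking how things stand at the top; bond orders are another. A word on definitions: bond orders are Wiberg bond orders in the IAO basis and charges are IAO charges, at B3LYP-D3(BJ)/def2-SVP. The saddle point shows C1-C6 with a bond order of 0.45 at the transition state and C7-C3 with a bond order of 0.40. Around the rest of the ring of six atoms the calculation finds C2-C7 with a bond order of 1.50 and C3-C8 with a bond order of 1.51, and beside them C1-C2 with a bond order of 1.39 and C8-C6 with a bond order of 1.38. Counted as progress, C1-C6 has made 47% of its change in bond order, and C7-C3 has made 60% of its change in bond order. For the pair, the two forming and breaking bonds have made 53% of their change in bond order on average. The blind forecast that the transition state would be central holds: the transition state is central.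

What remains is the height of the climb and the balance between the two sides. For the energies, the level is ωB97M-V/def2-TZVP//B3LYP-D3(BJ)/def2-SVP in the gas phase and the energies are given in electronic energy, unless something else is named; a barrier is counted from the reactant at its lowest located minimum. The product side stands at a reaction energy of 3.3 kcal/mol in electronic energy between the separate, relaxed molecules of the two sides at ωB97M-V/def2-TZVP//B3LYP-D3(BJ)/def2-SVP in the gas phase. The medium was tested as well: going from the gas phase to the SMD (solvation model based on density) continuum model of toluene at B3LYP-D3(BJ)/def2-SVP, in electronic energy, raises the barrier, counted from the reactant at its lowest located minimum, by 1.4 kcal/mol, and going from the gas phase to the SMD (solvation model based on density) continuum model of acetonitrile at B3LYP-D3(BJ)/def2-SVP, in electronic energy, raises the barrier, counted from the reactant at its lowest located minimum, by 1.2 kcal/mol. The functional used for the geometry itself gives a barrier in electronic energy above the reactant at its lowest located minimum at B3LYP-D3(BJ)/def2-SVP in the gas phase that comes to 36.0 kcal/mol. Another single-point method on the same geometry yields a barrier in electronic energy above the reactant at its lowest located minimum at PBE0-D3(BJ)/def2-TZVP//B3LYP-D3(BJ)/def2-SVP in the gas phase that comes to 38.0 kcal/mol. The reference treatment of this rearrangement arrives at a barrier in electronic energy above the reactant at its lowest located minimum at ωB97M-V/def2-TZVP//B3LYP-D3(BJ)/def2-SVP in the gas phase that comes to 41.5 kcal/mol. Against that value, the blind forecast of 36.0 kcal/mol for the barrier in electronic energy above the reactant at its lowest located minimum at ωB97M-V/def2-TZVP//B3LYP-D3(BJ)/def2-SVP in the gas phase lies 5.5 kcal/mol under the calculated value.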